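Two molecules, two ways of joining them: before any energy means anything, it has to be clear which atoms meet. The starting structures are `[CH2:3]=[N+:1]=[N-:4]` and `CS(=O)(=O)[C:9](C)=[CH2:2]`. In `[CH2:3]=[N+:1]=[N-:4]`, C3 is the carbon end, N4 the terminal nitrogen and N1 the atom between them. In `[CH2:2]=[C:9](C)S(C)(=O)=O`, C2 is the methylene end of the double bond, and C9 carries the methyl group and the methylsulfonyl group.

Each end of the three-atom unit has to find one end of the double bond, and two pairings exist. On the substituted carbon at carbon path, `[CH2:3]=[N+:1]=[N-:4].CS(=O)(=O)[C:9](C)=[CH2:2]>>CS(=O)(=O)[C@:9]1(C)[CH2:3][N:1]=[N:4][CH2:2]1`, C3-C9 forms and N4-C2 forms. On the substituted carbon at nitrogen path, `[CH2:3]=[N+:1]=[N-:4].CS(=O)(=O)[C:9](C)=[CH2:2]>>CS(=O)(=O)[C@:9]1(C)[N:4]=[N:1][CH2:3][CH2:2]1`, C3-C2 forms and N4-C9 forms. Either way a ring of five atoms closes, C3-N1 drops to a single bond and C9-C2 drops to a single bond. The products differ in what stands beside C9. In `C[C:9]1(S(C)(=O)=O)[CH2:3][N:1]=[N:4][CH2:2]1`, C9 is bonded to C3 and C2, and the two nitrogens lie between the two methylene carbons. In `C[C@:9]1(S(C)(=O)=O)[CH2:2][CH2:3][N:1]=[N:4]1`, C9 is bonded to N4 and C2, and the two nitrogens stand next to C9.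

That is all the drawings can settle. How far apart are the reacting atoms at each transition state? Have the two new bonds of a path come equally far? How high is each barrier, and which path has the smaller one? Each of these needs its own number.

Begin with the pairing of C3 with C9 and N4 with C2, where the reacting atoms form a ring of five atoms. The optimised structure has 2.23 Å for C3-C9 and 2.21 Å for N4-C2 at the transition state of the substituted carbon at carbon path. Distances leave open how much of each bond exists by then, and a second measure is needed. The bond orders are of Wiberg's kind, in the IAO basis, at B3LYP-D3(BJ)/def2-SVP. On that count, C3-C9 stands at 36% of its change in bond order at the transition state of the substituted carbon at carbon path, and N4-C2 stands at 34% of its change in bond order.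

The other pairing, C3 with C2 and N4 with C9, also has a ring of five reacting atoms. Here the optimised structure has 2.20 Å for C3-C2 and 2.42 Å for N4-C9 at the transition state of the substituted carbon at nitrogen path. For the bond orders, C3-C2 stands at 36% of its change in bond order, and N4-C9 stands at 24% of its change in bond order.

Now the heights of the two saddle points. The level is ωB97M-V/def2-TZVP//B3LYP-D3(BJ)/def2-SVP in the gas phase and the energies are given in electronic energy, unless something else is named; a barrier is counted from the separated molecules. Set side by side in the calculation, from the substituted carbon at carbon path to the substituted carbon at nitrogen path the barrier in electronic energy above the separated molecules at ωB97M-V/def2-TZVP//B3LYP-D3(BJ)/def2-SVP in the gas phase goes up by 1.2 kcal/mol, from 10.6 kcal/mol to 11.8 kcal/mol. Does that gap give a verdict between the two? The substituted carbon at carbon path is favoured over the substituted carbon at nitrogen path, of the paths computed.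

A sceptic still wants to see what separates the two saddle points, one question at a time. Do the two new bonds of the favoured pairing stand level with each other? C3-C9 and N4-C2 are about equally far along at the transition state of the substituted carbon at carbon path. And where do the saddle points lie along their paths? The transition state is early in both paths.

The ring products are a separate matter from the saddle points, and they need their own comparison. How do the two rings stand against the starting pair? The reaction energy in electronic energy between the separate, relaxed molecules of the two sides at ωB97M-V/def2-TZVP//B3LYP-D3(BJ)/def2-SVP in the gas phase on the substituted carbon at carbon path, -39.4 kcal/mol, is higher than that on the substituted carbon at nitrogen path, -41.9 kcal/mol.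

One question remains: how far does the gap hang on the method chosen for the energies? The method that supplied the geometries has its own answer, and the barrier in electronic energy above the separated molecules at B3LYP-D3(BJ)/def2-SVP in the gas phase on the substituted carbon at nitrogen path, 7.6 kcal/mol, is higher than that on the substituted carbon at carbon path, 5.2 kcal/mol.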